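Nothing breaks here and nothing forms. Every bond stays, and the start and the end are drawn alike. I am looking at `[cH:9]1[n:5]2[c:1](-[c:2]3[cH:3]cc(NC(=O)c4ccc(o4)[N+](=O)[O-])c([c:8]3[C:7](F)(F)F)C)[cH:6]nc2cc(c1)OC`, molecule A, and `c12[c:20]([c:12](-[c:18]3[c:14]([C:15]([F:19])(F)F)ccc[cH:11]3)[cH:13]cn1)[cH:17]nc(-c1[nH]nc(C)n1)c2O`, molecule B. In molecule A the bond that turns is C1-C2. In molecule B it is C12-C18. Each shows a biaryl-type turn through the plane. Both bonds tie a fused ring system to a benzene ring. That much is shared. The difference sits on the fused side: C1 belongs to an imidazole ring, and C12 belongs to a pyridine ring. OrbMol v2 (a neural network potential) supplied the coordinates and energies. I can work from the shapes it gave me.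

I take molecule A first and read the neighbours of the axis. Next to the axis of molecule A, C6 bears a hydrogen, N5 belongs to a fused ring, C3 bears a hydrogen and C8 bears a trifluoromethyl group. Now I walk the ring edges past each other. At the top of the barrier N5 of molecule A faces C3 and C6 faces C8. The twist of one ring against the other of molecule A moves from about 60° through 3° at the top of the barrier to about 85°. I trace H9 to the carbon beside N5. Where N5 of molecule A passes C3, the nearest approach is H9···H3 at 1.68 Å. I also look at the group on the benzene ring. The group joined through C8-C7 of molecule A turns as well. Next I want the energies. The scale is gas-phase electronic energy, from the starting form. I read off a barrier of 15.4 kcal/mol for molecule A. One starting conformer of each molecule was followed. Counted from the start, the final form of molecule A is 2.9 kcal/mol higher.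

Molecule B gets the same walk. Of the four atoms beside the axis of molecule B, C20 belongs to a fused ring, C13 bears a hydrogen, C14 bears a trifluoromethyl group and C11 bears a hydrogen. Going through the plane brings C20 of molecule B past C11 and C13 past C14. In the starting form the twist about C12-C18 of molecule B is about 80°, at the top of the barrier 8°, in the final form about 75°. I trace H17 to the carbon beside C20. At the top of the barrier, where C20 of molecule B meets C11, H17···H11 is down to 1.71 Å. On the other edge, I find F19 on C15. Where C13 of molecule B passes C14, H13···F19 closes to 2.02 Å at the top of the barrier. The torsion angle C20-C12-C18-C14 of molecule B is 170° at the top of the barrier. I check the frame around the axis. The angle C20-C12-C18 of molecule B is 121° in the starting form, 126° at the top of the barrier and 121° in the final form. In the starting form C12-C18 of molecule B is 1.49 Å, at the top of the barrier 1.51 Å, in the final form 1.49 Å. A turn about C14-C15 of molecule B comes with the motion. Here I read off a 23.9 kcal/mol barrier for molecule B. The end of molecule B lies at 0.0 kcal/mol against the start, which counts as level.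

I pause on where these energies come from. The potential aims to copy ωB97M-V in def2-TZVPD. I also note how far the search went. Each molecule has a single computed transition state here, and others may exist. Now I set the barriers side by side. Molecule B has the higher barrier, 8.5 kcal/mol above that of molecule A. I look at the rest of each drawing. Molecule A carries a methoxy group and a nitrofuran amide. Molecule B carries a methyl triazole and a hydroxyl group. The molecules differ in more than the groups beside the axis.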